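When people quote the barrier of this step, which number do they mean?

Start with the bonds in `CC[C:2](CC)([CH2:9]C#N)[Se@@:7](C)=[O:1]>>CC[C:2](CC)=[CH:9]C#N.C[Se:7][OH:1]`: H9-O1 has to form, while H9-C9 and C2-Se7 have to break. C9-C2 rises to a double bond, and Se7-O1 drops to a single bond. So oxygen O1 picks up H9 from C9, and Se7 departs from C2 with O1 still attached. The two products are `CC[C:2](=[CH:9]C#N)CC`, which holds the new double bond, and `C[Se:7][OH:1]`, which carries Se7, O1 and H9.

As drawn, from left to right, this step is a selenoxide syn elimination.

The left side of the arrow is one molecule, `CCC(CC)(CC#N)[Se@@](C)=O`, and one saddle point separates it from the products. Several correct numbers can belong to that saddle point, and that is what makes your question a fair one. From which structure is the climb counted? Which level of theory goes with the number? What happens to it when a solvent surrounds the molecule?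

Let us settle a convention for the answer. The setting, unless another is named: electronic energy, ωB97M-V/def2-TZVP//B3LYP-D3(BJ)/def2-SVP, the gas phase, with a barrier measured from the reactant at its lowest located minimum. For this saddle point, the calculation finds a 20.8 kcal/mol barrier in electronic energy above the reactant at its lowest located minimum at ωB97M-V/def2-TZVP//B3LYP-D3(BJ)/def2-SVP in the gas phase.

Now the starting point. The path itself ends, on the reactant side, in a minimum, and that minimum is a zero of its own. Measured up to the same saddle point, the molecule faces a 19.1 kcal/mol barrier in electronic energy above the minimum at the reactant end of the path at ωB97M-V/def2-TZVP//B3LYP-D3(BJ)/def2-SVP in the gas phase.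

Next, keep the geometries as they are and change the level alone. With the saddle point and the minima on both sides kept as optimised at B3LYP-D3(BJ)/def2-SVP, the barrier in electronic energy above the reactant at its lowest located minimum in the gas phase comes to 14.3 kcal/mol at B3LYP-D3(BJ)/def2-SVP, 17.1 kcal/mol at B3LYP-D3(BJ)/6-31G(d), 17.3 kcal/mol at PBE0-D3(BJ)/def2-TZVP, 18.3 kcal/mol at ωB97X-D/def2-SVP and 20.8 kcal/mol at ωB97M-V/def2-TZVP. Each of three levels can also be set against the level of the geometries. Beginning with the same functional in a different basis, in electronic energy in the gas phase, the change from B3LYP-D3(BJ)/def2-SVP to B3LYP-D3(BJ)/6-31G(d)//B3LYP-D3(BJ)/def2-SVP raises the barrier, counted from the reactant at its lowest located minimum, by 2.8 kcal/mol. For the second comparison, in electronic energy in the gas phase, the change from B3LYP-D3(BJ)/def2-SVP to PBE0-D3(BJ)/def2-TZVP//B3LYP-D3(BJ)/def2-SVP raises the barrier, counted from the reactant at its lowest located minimum, by 3.0 kcal/mol. For the third comparison, in electronic energy in the gas phase, the change from B3LYP-D3(BJ)/def2-SVP to ωB97X-D/def2-SVP//B3LYP-D3(BJ)/def2-SVP raises the barrier, counted from the reactant at its lowest located minimum, by 4.0 kcal/mol.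

Solvent comes last, with two solvents and two continuum models for each. Taking the first solvent, at B3LYP-D3(BJ)/def2-SVP, in electronic energy, a conductor-like polarizable continuum model of acetonitrile in place of the gas phase moves the barrier, counted from the reactant at its lowest located minimum, by 0.4 kcal/mol: the two values count as about the same. With its other model, at B3LYP-D3(BJ)/def2-SVP, in electronic energy, the SMD (solvation model based on density) continuum model of acetonitrile in place of the gas phase moves the barrier, counted from the reactant at its lowest located minimum, by 0.9 kcal/mol: the two values count as about the same. Turning to the second solvent, at B3LYP-D3(BJ)/def2-SVP, in electronic energy, a conductor-like polarizable continuum model of toluene in place of the gas phase moves the barrier, counted from the reactant at its lowest located minimum, by 0.1 kcal/mol: the two values count as about the same. With its other model, at B3LYP-D3(BJ)/def2-SVP, in electronic energy, the SMD (solvation model based on density) continuum model of toluene in place of the gas phase moves the barrier, counted from the reactant at its lowest located minimum, by 0.5 kcal/mol: the two values count as about the same.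

Where does the step lead? The step has a reaction energy of -9.1 kcal/mol in electronic energy between the minima at the two ends of the path at B3LYP-D3(BJ)/def2-SVP in the gas phase. It has a reaction energy of -5.6 kcal/mol in electronic energy between the minima at the two ends of the path at ωB97M-V/def2-TZVP//B3LYP-D3(BJ)/def2-SVP in the gas phase.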